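The forecaster thought at once that silicon should strongly prefer oxygen over carbon. What has to be known next is exactly what is drawn: `C[SiH:5](C)[C:7](C1CC1)=[O:1]>>C[SiH:5](C)[O:1][C:7]C1CC1`. As drawn, from left to right, this step is a 1,2-shift of silicon from carbon to oxygen in an acylsilane. On the left, Si5 carries two methyl groups and a hydrogen and is bonded to C7, and C7 bears a cyclopropyl ring and a double bond to O1. On the right, Si5 is bonded to O1, and C7 has O1 and the cyclopropyl ring as its two neighbours. The Si5-O1 bond forms and the Si5-C7 bond breaks.

What does that divalent carbon at C7 cost? The forecaster reasoned that it would make the step uphill in electronic energy, whatever silicon gained from oxygen. The forecaster concluded that the transition state should be late and should look like the product. The Si5-C7 bond should be substantially stretched at that point. The Si5-O1 bond should be largely formed there, with a distance modestly beyond a normal single bond. The forecaster judged that no strong bond would be cleaved outright. The cyclopropyl group on C7 should give the electron-poor centre some help and should lower the barrier a little. The barrier would then be that of a thermal rearrangement.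

Each of these claims needs its own number, and the breaking bond comes up for inspection now. What is its length at the outset? The calculation starts from Si5-C7 measuring 1.95 Å at the reactant end of the path. And how far has it stretched at the top of the path? The optimised structure has Si5-C7 measuring 2.04 Å at the transition state. The forecast of 2.25 Å for Si5-C7 is 0.21 Å longer than the calculated value.

What of the bond that silicon is making to oxygen? At that same point the geometry shows Si5-O1 measuring 1.86 Å. The forecast of 1.95 Å for Si5-O1 is 0.09 Å longer than the calculated value and counts as a hit. Where does that distance end up? The path closes with Si5-O1 measuring 1.74 Å at the product end of the path.

Distances alone leave open how much bonding has changed hands, so a measure of bonding has to be brought in. The bond orders are of Wiberg's kind, in the IAO basis and the charges are IAO charges, at B3LYP-D3(BJ)/def2-SVP. On that measure the computed structure has Si5-O1 with a bond order of 0.42 at the transition state, Si5-C7 with a bond order of 0.51 and C7-O1 with a bond order of 1.54. How far along their way does that place the two bonds? Si5-O1 has covered 58% of the way to its product bond order, and Si5-C7 has covered 42% of the way to its product bond order. The two forming and breaking bonds have made 50% of their change in bond order on average. The blind forecast that the transition state would be late does not hold: this is a central transition state. Does the path pause anywhere on the way? Along the path the bonds change in one stage.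

What happens to the charge on the atom that moves? The computed values are Si5 with a charge of 0.87 e at the reactant end of the path, set beside Si5 with a charge of 1.09 e at the transition state. And on the atom that receives it? Here the values are O1 with a charge of -0.41 e at the reactant end of the path, set beside O1 with a charge of -0.48 e at the transition state.

That leaves the energy, and its terms have to be fixed before any figure means anything. Unless something else is named, an energy here is an electronic energy at ωB97M-V/def2-TZVP on geometries from B3LYP-D3(BJ)/def2-SVP in the gas phase, and a barrier is counted from the reactant at its lowest located minimum. What separates the two sides of the step? The calculation arrives at a 22.6 kcal/mol reaction energy in electronic energy between the separate, relaxed molecules of the two sides at ωB97M-V/def2-TZVP//B3LYP-D3(BJ)/def2-SVP in the gas phase. And what stands between them? The climb comes out as a barrier of 28.4 kcal/mol in electronic energy above the reactant at its lowest located minimum at ωB97M-V/def2-TZVP//B3LYP-D3(BJ)/def2-SVP in the gas phase. The blind forecast of 29.0 kcal/mol for the barrier in electronic energy above the reactant at its lowest located minimum at ωB97M-V/def2-TZVP//B3LYP-D3(BJ)/def2-SVP in the gas phase lies 0.6 kcal/mol over the calculated value and counts as a hit.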